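A: In `C[C:1](=O)[N:2](C)/[C:8](C)=[N:3]/c1cccc([N+](=O)[O-])c1>>C[C:1](=O)[N:3](c1cccc([N+](=O)[O-])c1)/[C:8](C)=[N:2]/C`, the bond to make is C1-N3 and the bond to break is C1-N2.

B: So C1 is the carbonyl carbon of the acetyl group, and it changes nitrogens?

A: Yes. C1 keeps its oxygen and its methyl group and trades N2 for N3.

B: Which atom links the two nitrogens?

A: C8, which also carries a methyl group. In the reactant, N2 holds C1, C8 and a methyl group, while N3 holds C8 and the aryl ring.

B: And in the product?

A: There N3 holds C1, C8 and the aryl ring, while N2 holds C8 and its methyl group. The acetyl group has crossed from one nitrogen of the N2-C8-N3 unit to the other.

B: Then what becomes of the double bond at C8?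

A: It has to change sides. With C1 on it, N3 has three neighbours and, as a neutral nitrogen, carries no double bond. N2 has two neighbours and takes the double bond. So N2-C8 rises to a double bond and C8-N3 drops to a single bond.

B: Is anything else touched?

A: The aryl ring has six carbons and bears a nitro group meta to its nitrogen substituent, and it stays as drawn. The structure holds three methyl groups, one each on the acetyl carbon and the two other atoms named, and each stays where it is.

B: So reactant and product are isomers of one skeleton. What tells them apart?

A: The group beside the acetyl group on the acylated nitrogen: a methyl group in the reactant, the aryl ring in the product.

B: How high is the barrier to this shift?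

A: Energies are electronic, at B3LYP-D3(BJ)/def2-SVP; the barrier is counted from the minimum at the reactant end of the path; each number in a solvent rests on single points at the gas-phase geometries and is set against the gas phase; 0.5 kcal/mol or less counts as about the same. The calculation finds for this acetyl shift a barrier of 29.0 kcal/mol in the gas phase.

B: Acetonitrile lowers the barrier by 2.3 kcal/mol in the conductor-like model and lowers it by 2.3 kcal/mol in SMD.

A: Toluene lowers the barrier by 1.3 kcal/mol in the conductor-like model and lowers it by 1.5 kcal/mol in SMD.

B: Of the two solvents in the conductor-like model, acetonitrile gives the lower barrier, by 1.0 kcal/mol.

A: The charges are IAO charges. The labelled atoms are the acetyl carbon C1, the methyl-bearing nitrogen N2, the aryl-bearing nitrogen N3 and the carbon C8 between the two nitrogens; C1-N3 forms, C1-N2 breaks, N2-C8 rises to a double bond and C8-N3 drops to a single bond.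

B: The labelled atoms bear about as much charge, whatever its sign, at the transition state as at the reactant end of the path. In every 100 steps computed alike whose labelled atoms bear about as much charge, signs aside, at the transition state, acetonitrile in the conductor-like model lowers the barrier in 46, raises it in 18 and leaves it about the same in 36: this step belongs to the 46 with the lower barrier; in SMD acetonitrile lowers this step's barrier.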